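What can be read off the drawing before any number is asked for? In `[H]/N=[C:8](/N[O:5][CH3:3])[N:1](C)N` the carbon C8 bears three nitrogen groups: an imine nitrogen with its hydrogen, a nitrogen that carries O5, and N1. O5 bears the methyl carbon C3. N1 bears a methyl group of its own and an amino group. In the product `[H]/N=[C:8](/N[O-:5])[N+:1](C)(N)[CH3:3]` the methyl carbon C3 sits on N1, which now has four partners and a formal positive charge, and O5 is left with a formal negative charge. So C3-O5 breaks and C3-N1 forms, within one molecule.

What would one make of this from the structures alone? The forecaster pictured a methyl transfer with oxygen leaving and nitrogen attacking at the same carbon, and it expected one saddle point with no intermediate. The forecaster reasoned that the two ends are tied through C8 and the nitrogen between, so that the straight arrangement at C3 could not be reached and the barrier should be pushed up. The forecaster argued that making separated charges with nothing around to steady them should cost a great deal, so the product should lie high and the transition state should be late. The forecaster thought that the oxygen would let go of the methyl carbon before the nitrogen took hold of it.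

Each of these claims needs a number. Two conventions must be fixed beforehand. For energies, unless something else is named, an energy here is an electronic energy at B3LYP-D3(BJ)/def2-SVP in the gas phase, and a barrier is counted from the minimum at the reactant end of the path. For the bonds, the bond orders are of Wiberg's kind, in the IAO basis.

Where do the methyl carbon and its two partners stand in the middle of the stretch? The computed path shows that at 50% of the stretch of the path in which the bonds change the electronic energy at B3LYP-D3(BJ)/def2-SVP in the gas phase is 66.3 kcal/mol above the minimum at the reactant end of the path, with C3-N1 at 2.19 Å (bond order 0.29), C3-O5 at 2.09 Å (0.55).

Where along this stretch does the top come? In the calculation the transition state comes at 63% of the stretch of the path in which the bonds change. On that position: the blind forecast that the transition state would be late does not hold: judged by how far the bond changes have come, the transition state is central.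

How high is the top? The climb comes out as a 69.0 kcal/mol barrier in electronic energy above the minimum at the reactant end of the path at B3LYP-D3(BJ)/def2-SVP in the gas phase. A second level on the same geometries yields a 73.2 kcal/mol barrier in electronic energy above the minimum at the reactant end of the path at ωB97M-V/def2-TZVP//B3LYP-D3(BJ)/def2-SVP in the gas phase. As for the height, the blind forecast of 38.0 kcal/mol for the barrier in electronic energy above the minimum at the reactant end of the path at B3LYP-D3(BJ)/def2-SVP in the gas phase lies 31.0 kcal/mol under the calculated value.

Which of the two bonds moves at what place? For the breaking bond, C3-O5 reaches half of its change at 55% of the stretch of the path in which the bonds change. For the forming bond, C3-N1 reaches half of its change at 64% of that stretch. Turning to the sequence: the blind forecast that C3-O5 would change before C3-N1 along the path has the numbers leaning in its favour: they put C3-O5 ahead, though not by enough on every measure for a firm call.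

Is there a resting place anywhere between the two ends? The forecast that the path would run in one stage holds: the path has a single stage.

What remains to look at is the far end, where the methyl carbon has its new partner and the oxygen stands alone. There, at 100% of the stretch of the path in which the bonds change the electronic energy at B3LYP-D3(BJ)/def2-SVP in the gas phase is 49.7 kcal/mol above the minimum at the reactant end of the path, with C3-N1 at 1.67 Å (bond order 0.86), C3-O5 at 2.37 Å (0.05).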